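Student: What does this step do to its atoms, and how high is its barrier?

Tutor: Begin with the drawing and with the groups that sit on the reacting atoms: `C[S@@:5](=O)CC#N.Clc1ccc([C:9](=[O:8])[O:2][OH:6])cc1>>C[S@@:5](=O)(CC#N)=[O:6].Clc1ccc([C:9]([OH:8])=[O:2])cc1`.

The step drawn here, read from left to right, is an oxidation of a sulfoxide to a sulfone by a peracid.

The barrier is computed for the neutral sulfoxide and the neutral peracid in the gas phase, so it gives no rate, and this step alone does not show how a sulfoxide compares with its sulfide.

In the sulfoxide `C[S@@:5](=O)CC#N`, S5 carries three groups: a methyl group, an oxygen joined by a double bond, and a methylene carbon that bears the cyano group. The peracid `[O:8]=[C:9]([O:2][OH:6])c1ccc(Cl)cc1` has a six-membered benzene ring with a chlorine on one carbon and C9 on the carbon opposite. C9 is double-bonded to O8 and single-bonded to O2. O2 is joined to O6, and O6 carries H6, the hydrogen at the end of the peroxy group. O6 is the outer oxygen of that group, with O2 between it and C9.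

Two bonds form and two break: S5-O6 forms, H6-O8 forms, O6-O2 breaks and O6-H6 breaks. O6 is the atom that the sulfoxide takes from the peracid, and H6 ends on O8 of the peracid's own carboxyl carbon. At C9, O2-C9 rises to a double bond and C9-O8 drops to a single bond.

What is new in the sulfone `C[S:5](=O)(=[O:6])CC#N` is O6, double-bonded to S5, which now bears two oxygens. What is new in the carboxylic acid `[O:2]=[C:9]([OH:8])c1ccc(Cl)cc1` is the hydroxyl group made of O8 and the former H6, with O2 as the double-bonded oxygen on C9.

B3LYP-D3(BJ)/def2-SVP for energies, geometries and harmonic frequencies alike, ideal gases at 298.15 K and 1 atm each; in this class two molecules meet at the saddle point, and barriers count from the separated molecules.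

The Gibbs free energy of activation is the electronic barrier plus the changes in zero-point energy and thermal enthalpy, plus the entropy term, which is minus the temperature times the change in entropy.

A correction of +10.7 kcal/mol leads from this step's barrier of 8.4 kcal/mol in electronic energy to 19.1 kcal/mol in free energy.

At the saddle point the two partners travel and tumble as one body; the free motion that is lost shows in the entropy term, +10.9 kcal/mol by itself.

53 steps of the class are counted: their median correction is +11.0 kcal/mol, and four of five run from +10.4 kcal/mol to +11.7 kcal/mol; this step's correction lies inside that range.

A margin of 0.7 kcal/mol around the electronic barrier plus 11.0 kcal/mol took in at least four in five of these steps: keep it for a further step.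

8.4 kcal/mol plus 11.0 kcal/mol makes 19.4 kcal/mol; computed: 19.1 kcal/mol; the gap, 0.3 kcal/mol, lies inside the margin.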